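`[CH:3]#[N+:5][O-:7].CCS(=O)(=O)[C:6]#[N:1]`

Which bonds are new when the two molecules of this step join, and what sits at the atoms that react? The ring in which the bonds change runs through five atoms, C3, N5, O7, C6 and N1, in the reaction `[CH:3]#[N+:5][O-:7].CCS(=O)(=O)[C:6]#[N:1]>>CCS(=O)(=O)[c:6]1[o:7][n:5][cH:3][n:1]1`. The step drawn here, read from left to right, is a 1,3-dipolar cycloaddition of a nitrile oxide to a cyano group.

On the left stand two molecules. The nitrile oxide `[CH:3]#[N+:5][O-:7]` has a formal positive charge on N5 and a formal negative charge on O7, and C3 bears one hydrogen. The second molecule, `CCS(=O)(=O)[C:6]#[N:1]`, is ethanesulfonyl cyanide: its cyano group consists of C6 and N1, and the ethylsulfonyl group stands on C6. On the right stands one molecule, the oxadiazole `CCS(=O)(=O)[c:6]1[o:7][n:5][cH:3][n:1]1`. Two bonds are new in it: C3-N1 forms between the carbon of the nitrile oxide and the nitrogen of the cyano group, and O7-C6 forms between the oxygen of the nitrile oxide and the carbon of the cyano group. No bond breaks as drawn. C3-N5 and N1-C6, each drawn triple on the left, stand as ring bonds on the right. The formal charges on N5 and O7 are gone from the drawing.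

The two reaction energies told here are taken between the separate, relaxed molecules of the two sides, as the product side's energy less the reactant side's; in this class two molecules become one; the geometries, the harmonic frequencies and the energies all come from one level, B3LYP-D3(BJ)/def2-SVP in the gas phase. The electronic reaction energy of this step, -58.1 kcal/mol, becomes -52.7 kcal/mol with zero-point energy: the correction amounts to +5.4 kcal/mol. The correction is a change in zero-point energy, the energy that every vibration keeps even at absolute zero: two molecules end as one, so free motion has turned into further vibrations, and the product side holds more zero-point energy. Leaving the class aside and counting all 22,029 computed steps in which two molecules become one, none larger than 28 non-hydrogen atoms, +4.5 kcal/mol is the median correction, and from +3.4 kcal/mol to +5.6 kcal/mol lie four in five; for a step whose class is not counted, that gives: electronic reaction energy plus 4.5 kcal/mol, margin 1.1 kcal/mol. That count is mostly of cycloadditions, though, and a whole class of any kind can lie outside its margin. +4.1 kcal/mol is the median correction of 66 counted steps of this one class; four in five of them lie from +3.7 kcal/mol to +5.3 kcal/mol; the step told here stands over that range. The class's rule gives a further step's reaction energy with zero-point energy as its electronic reaction energy plus 4.1 kcal/mol, give or take 1.2 kcal/mol (how far that range reaches from its median); neither margin says how accurate a reaction energy is at this level: each measures the spread of the correction. Here the rule by the count of molecules yields -53.6 kcal/mol and the calculation -52.7 kcal/mol: a gap of 0.9 kcal/mol, inside that rule's margin of 1.1 kcal/mol. Worked with the class's median, -58.1 kcal/mol plus 4.1 kcal/mol comes to -54.0 kcal/mol, 1.3 kcal/mol from the computed -52.7 kcal/mol, outside the class's margin of 1.2 kcal/mol; on this step the rule by the count of molecules is the closer of the two.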